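`C1CC1[NH2+:4][BH3-:9].COC[N:7]=[CH2:1]>>C1CC1[NH:4][BH2:9].COC[NH:7][CH3:1]`

`C1CC1[NH2+:4][BH3-:9].CC(C)[N:7]=[CH2:1]>>C1CC1[NH:4][BH2:9].CC(C)[NH:7][CH3:1]`

Read from left to right, both reactions drawn here are of one class: each is a transfer of two hydrogens from an amine borane to an imine.

The methoxymethyl member and the isopropyl member share one amine borane, `[BH3-:9][NH2+:4]C1CC1`: N4 carries a cyclopropyl ring, two hydrogens, among them H4, and the boron atom B9, which in turn carries three hydrogens, among them H9. As drawn, N4 bears a positive and B9 a negative formal charge. Each imine has a methylene end, C1, joined to N7 by a double bond. In both members, H4-N7 and H9-C1 form, H4-N4 and B9-H9 break, and C1-N7 drops to a single bond. The one group that is changed stands on N7, an atom that gains a bond and is next to C1. In the methoxymethyl member, `[CH2:1]=[N:7]COC`, N7 carries a methylene joined to the oxygen of a methoxy group; in the isopropyl member, `[CH2:1]=[N:7]C(C)C`, N7 carries the central carbon of an isopropyl group. The amine borane gives one product in both members, the neutral `[BH2:9][NH:4]C1CC1`, in which N4 keeps the cyclopropyl ring and one hydrogen and B9 keeps two hydrogens. The imine becomes a secondary amine in which N7 holds the former H4 and C1 is a methyl group: `CNCOC` in the methoxymethyl member, `CNC(C)C` in the isopropyl member.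

No structure is optimised anew for either level: the geometries are those of B3LYP-D3(BJ)/def2-SVP; no lower barrier is named where the two lie within 1.0 kcal/mol; for either member a barrier is the height above the separated molecules; the barriers are told in electronic energy, in the gas phase.

The methoxymethyl member comes to a barrier of 2.1 kcal/mol at B3LYP-D3(BJ)/def2-SVP, the isopropyl member to one of 4.7 kcal/mol: the two lie 2.6 kcal/mol apart, and the methoxymethyl member has the lower barrier.

For the methoxymethyl member the barrier at B3LYP-D3(BJ)/def2-TZVP is 6.9 kcal/mol, for the isopropyl member it is 9.7 kcal/mol; the methoxymethyl member's is the lower by 2.8 kcal/mol.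

Going from B3LYP-D3(BJ)/def2-SVP to B3LYP-D3(BJ)/def2-TZVP, the barrier of the methoxymethyl member moves by +4.8 kcal/mol, that of the isopropyl member by +5.0 kcal/mol; taken as the isopropyl member's barrier less the methoxymethyl member's, the gap is +2.6 kcal/mol at B3LYP-D3(BJ)/def2-SVP and +2.8 kcal/mol at B3LYP-D3(BJ)/def2-TZVP, a move of 0.2 kcal/mol.

Taking the counted pairs of the class together, 77 pairs of 79 reactions, the median size of a barrier's move is 4.7 kcal/mol, that of a gap's move 0.4 kcal/mol; 0.9 kcal/mol or less holds for eight of ten gaps; where the gap is called at B3LYP-D3(BJ)/def2-SVP, in 45 pairs, the order holds at B3LYP-D3(BJ)/def2-TZVP in 36, turns in none and is too close to call in 9; this pair is one of those counted.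

If a further pair of this class is in question, carry the gap over from B3LYP-D3(BJ)/def2-SVP to B3LYP-D3(BJ)/def2-TZVP unchanged and allow 0.9 kcal/mol, which covers eight cases of ten; the barriers themselves move at least twice as far: 4.7 kcal/mol in the median against 0.4 kcal/mol; how true either level is lies outside these numbers.

Here the gap moves by 0.2 kcal/mol and so lies within the 0.9 kcal/mol that eight of ten keep; the methoxymethyl member has the lower barrier at B3LYP-D3(BJ)/def2-SVP and at B3LYP-D3(BJ)/def2-TZVP alike: the order holds.

How often such an estimate holds was counted on some computed cases of the class; for further cases it may hold less often.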